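As drawn, the furan `CO[c:1]1o[cH:2][cH:5][cH:9]1` carries a methoxy group on C1, a ring carbon next to the ring oxygen, and a hydrogen on C2, the other carbon next to that oxygen. Its partner in one member is the aldehyde `CCC[CH:7]=[O:3]`, with a propyl group on the carbonyl carbon C7, and in the other member it is `Clc1ccccc1[CH:7]=[O:3]`, with a 2-chlorophenyl group on C7. For the propyl member the reaction reads `CO[c:1]1o[cH:2][cH:5][cH:9]1.CCC[CH:7]=[O:3]>>CCC[C@@H:7]1[C@@:1]2(OC)O[C@H:2]([CH:5]=[CH:9]2)[O:3]1`. Two bonds form, C1-C7 and C2-O3. Across the furan ring, C9-C5 rises to a double bond, and C1-C9 and C5-C2 drop to single bonds. C7-O3 drops to a single bond as well. The group that changes stands on C7, an atom that gains a bond, and both members are followed on the endo path.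

The forecaster reasoned that a propyl group would slightly raise the acceptor level of the carbonyl. It reasoned that the 2-chlorophenyl group would lower that level through conjugation with the carbonyl and through its chlorine. The forecaster expected an attraction from the flat aryl ring lying across the furan as well. The forecaster concluded that the 2-chlorophenyl member would have the lower barrier, and it guessed a size for the gap.

Unless something else is named, an energy here is an electronic energy at ωB97M-V/def2-TZVP on geometries from B3LYP-D3(BJ)/def2-SVP in the gas phase and a barrier is counted from the separated molecules. The blind forecast that the 2-chlorophenyl member would have the lower barrier holds: the barrier in electronic energy above the separated molecules at ωB97M-V/def2-TZVP//B3LYP-D3(BJ)/def2-SVP in the gas phase for the propyl member, 26.7 kcal/mol, is higher than that for the 2-chlorophenyl member, 23.2 kcal/mol. As to the size of that gap, the blind forecast of 3.0 kcal/mol for the gap by which the 2-chlorophenyl member would lie below the other, both barriers taken in electronic energy above the separated molecules at ωB97M-V/def2-TZVP//B3LYP-D3(BJ)/def2-SVP in the gas phase, came out 0.5 kcal/mol too small, which counts as a hit. In the calculation, the barrier in electronic energy above the separated molecules at ωB97M-V/def2-TZVP//B3LYP-D3(BJ)/def2-SVP in the gas phase of the propyl member lies 3.5 kcal/mol above that of the 2-chlorophenyl member.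

The changed group stands on C7, and the new bond at that atom is C1-C7. Bond orders are Wiberg bond orders in the IAO basis and charges are IAO charges, at B3LYP-D3(BJ)/def2-SVP. For this bond, C1-C7 at the transition state of the 2-chlorophenyl member, 2.02 Å, is longer than that bond at the transition state of the propyl member, 1.91 Å. At the oxygen of the carbonyl, C2-O3 at the transition state of the propyl member, 2.01 Å, is longer than that bond at the transition state of the 2-chlorophenyl member, 1.85 Å. At the transition state of the propyl member, C1-C7 is further along than C2-O3, and C1-C7 and C2-O3 are about equally far along at the transition state of the 2-chlorophenyl member. Along the path, the transition state is central in both members.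

On the carbonyl carbon, the charge on C7 at the transition state of the propyl member, 0.12 e, is more positive than that at the transition state of the 2-chlorophenyl member, 0.07 e, and on its oxygen, the charge on O3 at the transition state of the propyl member, -0.49 e, is more negative than that at the transition state of the 2-chlorophenyl member, -0.45 e. The two members are about the same in the charge on C1 and the charge on C2, all at the transition state.

Where the step ends, the reaction energy in electronic energy between the separate, relaxed molecules of the two sides at ωB97M-V/def2-TZVP//B3LYP-D3(BJ)/def2-SVP in the gas phase for the 2-chlorophenyl member, -0.2 kcal/mol, and that for the propyl member, -0.7 kcal/mol, are about the same. As a second reading of the barriers, the barrier in electronic energy above the separated molecules at B3LYP-D3(BJ)/def2-SVP in the gas phase for the propyl member, 24.4 kcal/mol, is higher than that for the 2-chlorophenyl member, 21.2 kcal/mol.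

Does the C2-O3 distance at the transition state go along with the barrier here?

In this pair the lower barrier in electronic energy above the separated molecules at ωB97M-V/def2-TZVP//B3LYP-D3(BJ)/def2-SVP in the gas phase goes with the shorter C2-O3 distance at the transition state.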